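Start with what the forecaster could see, and what stayed hidden. It had the two drawn structures, the list of bonds that change, the method and the medium. It had no energy, no length and no charge from the calculation. You are in the same position for the next few minutes, so look at the drawing: `[H]/N=C([N:5]=[CH2:9])/[C:6](N)=[CH:7]\O>>[H]/N=C1\[N:5]([CH2-:9])[C@@H:7](O)[C:6]1=[NH2+]`.

What happens on the page? The open chain `[H]/N=C([N:5]=[CH2:9])/[C:6](N)=[CH:7]\O` closes to the ring compound `[H]/N=C1/[C:6](=[NH2+])[C@H:7](O)[N:5]1[CH2-:9]`. C7-N5 forms. In the reactant N5 carries a double bond to the methylene carbon C9. In the product C9 is drawn with a formal negative charge, C9-N5 and C6-C7 have dropped from double to single bonds, and the amino group on C6 has become a positively charged iminium group. The ring of the product has four members: N5, C7, C6 and the carbon that bears the imine nitrogen.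

Now the forecast. The forecaster reasoned that C7 is pushed toward N5 by the hydroxyl group it bears and by the amino group on the neighbouring carbon, but it was mistaken about the hydroxyl group, which pushes pi density onto C6 rather than C7. The forecaster judged the imine nitrogen to be a poor target for such an attack. It reasoned that the pi pair of the imine would have to end up on C9 as an unsupported carbanion. The product was thought to be costly on several counts: a small ring, separated charges with no solvent around them, and lost conjugation. From that the forecaster concluded that the climb to the saddle point should be large. The forecaster argued that a product lying so high should lend its look to the transition state, so that the new bond should already be close to a stretched single bond there.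

Then to the calculation, geometry before energy. How long is the new bond at the saddle point? The optimised structure has C7-N5 at 1.87 Å at the transition state, against C7-N5 at 1.49 Å at the product end of the path. The blind forecast of 1.72 Å for C7-N5 at the transition state came out 0.15 Å too short, which counts as a hit.

How do you know that this point is a proper saddle? The frequency analysis finds a single imaginary frequency of 527i cm-1, and the path has a single stage.

Next you need a convention for the energies: energies are given in electronic energy at ωB97M-V/def2-TZVP//B3LYP-D3(BJ)/def2-SVP in the gas phase, unless something else is named, and a barrier is counted from the minimum at the reactant end of the path. The product end stands at a reaction energy of 39.5 kcal/mol in electronic energy between the minima at the two ends of the path at ωB97M-V/def2-TZVP//B3LYP-D3(BJ)/def2-SVP in the gas phase. For the climb, the computed path has a barrier in electronic energy above the minimum at the reactant end of the path at ωB97M-V/def2-TZVP//B3LYP-D3(BJ)/def2-SVP in the gas phase that comes to 51.9 kcal/mol. On that height, the blind forecast of 42.0 kcal/mol for the barrier in electronic energy above the minimum at the reactant end of the path at ωB97M-V/def2-TZVP//B3LYP-D3(BJ)/def2-SVP in the gas phase came out 9.9 kcal/mol too low.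

One question is left: where along the way does the saddle point stand? For this you need another convention: charges are IAO charges and bond orders are Wiberg bond orders in the IAO basis, at B3LYP-D3(BJ)/def2-SVP. The electronic structure at the saddle point shows a bond order of 0.50 for C7-N5 at the transition state, and C7-N5 stands at 55% of its change in bond order. The two neighbouring bonds show a bond order of 1.70 for C9-N5 and a bond order of 1.14 for C6-C7. Look at the two atoms that join as well. N5 goes from a charge of -0.25 e on N5 at the reactant end of the path to a charge of -0.15 e on N5 at the transition state. C7 goes from a charge of 0.05 e on C7 at the reactant end of the path to a charge of 0.18 e on C7 at the transition state. As for the position of the saddle point, the blind forecast that the transition state would be late does not hold: this is a central transition state.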